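How high is the barrier when this diazo ketone meets bromoacetylene, and how far does that height shift from one setting of the calculation to another?

Start with the two partners as drawn: `CC(=O)[C:4](C)=[N+:5]=[N-:3].Br[C:1]#[CH:7]>>CC(=O)[C@@:4]1(C)[N:5]=[N:3][C:1](Br)=[CH:7]1`. What sits on the reacting atoms? In the diazo compound, C4 carries a methyl group and an acetyl group. C4 is double-bonded to N5, and N5 is double-bonded to the terminal N3. N5 bears the formal plus charge and N3 the formal minus charge. In the other partner, C1 carries the bromine, C7 carries the hydrogen, and C7-C1 is a triple bond.

Now look at what can meet what. The chain C4, N5, N3 has two ends, and the alkyne offers two carbons, so there are two ways to pair them. The product as drawn tells us which pairing this step takes: C4 is joined to C7, the carbon with the hydrogen, and N3 is joined to C1, the carbon with the bromine. Two bonds form in this step, C4-C7 and N3-C1.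

Next, count the bonds at each atom. C4 ends up with four single bonds: to the methyl group, the acetyl group, N5 and C7. C4-N5 therefore drops to a single bond. C7-C1 drops to a double bond, with the bromine still on C1 and the hydrogen still on C7. N5-N3 is drawn as a double bond on both sides of the arrow, and the product carries no formal charges. The product as drawn has a ring of five atoms, and C4 is its one saturated carbon.

In the transition state the acetyl carbonyl group is s-trans to the reacting C4-N5 double bond, and at the saddle point the reacting atoms form a ring of five atoms. The question is then how high that saddle point lies.

No structure was relaxed in a solvent: each number there rests on single points at the gas-phase geometries and is set against the gas phase; energies are electronic, at B3LYP-D3(BJ)/def2-SVP, the barrier counted from the complex of the two partners; 0.5 kcal/mol or less counts as about the same. For this step the calculation finds a barrier of 18.5 kcal/mol in the gas phase. In acetonitrile the conductor-like model raises the barrier by 0.4 kcal/mol and SMD lowers it by 0.9 kcal/mol: the first counts as about the same as in the gas phase. In toluene the conductor-like model raises the barrier by 0.2 kcal/mol and SMD lowers it by 0.8 kcal/mol: the first counts as about the same as in the gas phase. Between the two solvents in the conductor-like model the barrier differs by 0.2 kcal/mol, which counts as about the same. The acetyl group on C4 comes through the step with its carbon-oxygen double bond as drawn. By charge is meant the IAO charge. The labelled atoms are C4 with its methyl and acetyl groups, N5 and N3 of the diazo unit, and C1 and C7 of the triple bond: at them C4-C7 and N3-C1 form, C4-N5 drops to a single bond and C7-C1 drops to a double bond, while N5-N3 is drawn double on both sides. At the transition state the labelled atoms bear 0.17 e less charge, signs aside, than at the reactant end of the path. In every 100 steps computed alike whose labelled atoms bear over 0.10 e less charge, signs aside, at the transition state, acetonitrile in the conductor-like model lowers the barrier in 31, raises it in 32 and leaves it about the same in 37: this step belongs to the 37 with about the same barrier; in SMD acetonitrile lowers this step's barrier.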